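At the reactant end of the path no bond has yet started to change, and the drawing holds two separate molecules, which the whole step turns into one: `C[c:2]1[n:5][n:7][cH:10][n:9][n:4]1.C[C:3](C=O)=[CH2:6]>>C[C@:2]12[N:5]=[N:7][C@H:10]([N:9]=[N:4]1)[CH2:6][C@:3]2(C)C=O`. As drawn, from left to right, this step is a Diels-Alder reaction of an azine with an alkene.

The azine `C[c:2]1[n:5][n:7][cH:10][n:9][n:4]1` is a six-membered ring of four nitrogens and two carbons, and read around the ring its atoms run C2, N5, N7, C10, N9, N4. C2 and C10 are its two carbons, and they stand opposite each other. C2 bears a methyl group, while C10 bears a hydrogen. The four ring nitrogens carry no substituent. N5 and N4 are the neighbours of C2, and N7 and N9 are the neighbours of C10.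

The alkene `[CH2:6]=[C:3](C)C=O` is methacrolein, and its carbon-carbon double bond runs between C3 and C6. C3 is the substituted end of that double bond: it bears a methyl group and a formyl group, and the aldehyde carbon is bonded directly to C3. C6 is a methylene end with two hydrogens.

Two bonds form in this step, C2-C3 and C10-C6. The ring carbon with the methyl group thus joins the alkene carbon with the methyl and formyl groups, and the ring carbon with the hydrogen joins the methylene end. No bond comes apart as drawn. C3-C6 drops to a single bond. C2-N4, C2-N5, N9-C10 and N7-C10 each drop to a single bond. N4-N9 and N5-N7 each rise to a double bond.

The product `C[C@:3]1(C=O)[CH2:6][C@H:10]2[N:9]=[N:4][C@:2]1(C)[N:5]=[N:7]2` is a bicyclic molecule with C2 and C10 as its bridgeheads. Three bridges of two atoms each link these bridgeheads: N5 with N7, N9 with N4, and C6 with C3. All four nitrogens remain in the product. In the product C2 and C3 are neighbouring carbons that carry no hydrogen, each with a methyl group, and C3 still bears the formyl group. The two methyl groups and the formyl group are unchanged as drawn. In the transition state of this step, the carbonyl of the formyl group is turned s-trans to the reacting C3-C6 double bond.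

How far a bond has come means the share that it has made of its change in Wiberg bond order between the path's two ends; energies are electronic, at B3LYP-D3(BJ)/def2-SVP, in the gas phase, counted from the complex of the two partners. 18.3 kcal/mol up to the saddle point, -7.0 kcal/mol from end to end of the path. The saddle point in numbers: C2-C3 2.39 Å (bond order 0.25) and C10-C6 1.95 Å (bond order 0.48). The 210 steps of its class, computed alike, have a median of 42% for how far the two forming bonds have come at the saddle point, and eight of ten lie between 39% and 44%; here it is 39% on the mean: this step lies at the lower edge of that span, within a point of its end. Cut in two at their median reaction energy, -7.0 kcal/mol, these steps part so: the more downhill half has its saddle points at a median of 41%, the other half at 43%: in this class the bonds have come less far at the saddle points of the more downhill steps; this step is of the more downhill half. Beside two other classes computed alike, from the most downhill on, each with its median reaction energy and the median of how far the bonds have come at its saddle points: 1,461 steps of the kind a 1,3-dipolar cycloaddition of a nitrile oxide to an alkene: -34.6 kcal/mol, 26%; 251 steps of the kind a [2+2] cycloaddition of two ketenes to a 4-alkylidene beta-lactone (the diketene type): -30.8 kcal/mol, 33%; this step's own class, 210 steps: -7.0 kcal/mol, 42%. Within 3 points of the median of this step's class: there lie eight of ten or more of its steps, and so much a next step of the class has to allow for; less far the more downhill that next step is. For steps of this kind the more reliable ωB97M-V/def2-TZVP puts the reaction energy about 6 kcal/mol lower than B3LYP-D3(BJ)/def2-SVP does, which would make it about -13 kcal/mol for this step. At ωB97M-V/def2-TZVP the median reaction energy for this step's class would be about -13 kcal/mol in place of -7.0 kcal/mol. At ωB97M-V/def2-TZVP the median reaction energy for the 1,3-dipolar cycloaddition of a nitrile oxide to an alkene would be about -45 kcal/mol in place of -34.6 kcal/mol.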